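The forecaster thought at once of a four-centre exchange, in which two sigma bonds would swap partners in one motion. The drawn structures show what has to happen. The reactants are `C[C:6]1(O)CC(N)[C:5]1=O`, a four-membered ring that carries a ketone, an amino group and a carbon bearing both a methyl and a hydroxyl group, and `[CH4:3]`. The product is the open-chain `[CH3:3][C:5](=O)C(N)C[CH:6](C)O`. C3-H3 breaks and C6-C5 breaks, while C3-C5 forms and C6-H3 forms. To fix the names, partner A is `[CH4:3]`, which bears H3 and C3, and partner B is `C[C:6]1(O)CC(N)[C:5]1=O`, which bears C5 and C6.

How high would the barrier be? The forecaster reasoned that the bond of the alkane to its hydrogen is strong and unpolarised. It reasoned that a four-centre arrangement would give poor orbital overlap, and that no catalyst or polar partner would steady any separation of charge. Against this, the forecaster argued that opening the small ring should give something back on the way up. It thought that the carbonyl group should make C5 the more willing receiver of the incoming methyl carbon. It also thought that the hydroxyl group on C6 could help that carbon as it takes up H3. The amino group was expected to stay a spectator. Even with these helps, the forecaster expected a very costly step.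

What would the saddle point look like? The forecaster pictured the new carbon-carbon contact as still long, and it pictured the bond from C3 to H3 as stretched, with the hydrogen on its way across. The step was expected to give off some energy through ring opening, but the forecaster judged that the cost would come from reorganising the bonds themselves. It concluded that the transition state would be central.

Now to the optimised geometry, where the reacting atoms form a ring of four atoms. The methyl carbon approaches the carbonyl carbon, and the saddle point has a C3-C5 distance of 2.02 Å at the transition state, on the way to a C3-C5 distance of 1.52 Å at the product end of the path. The blind forecast of 2.15 Å for C3-C5 at the transition state is 0.13 Å longer than the calculated value and counts as a hit.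

The next question is the bond that gives up the hydrogen. It starts from a C3-H3 distance of 1.10 Å at the reactant end of the path, and the saddle point shows a C3-H3 distance of 1.47 Å at the transition state. On this length, the forecast of 1.50 Å for C3-H3 is 0.03 Å longer than the calculated value and counts as a hit.

The other two sides of the four-membered arrangement complete the geometry. At the same point the structure has a C6-H3 distance of 1.60 Å and a C6-C5 distance of 2.05 Å. The saddle point carries a single imaginary frequency of 1493i cm-1. As for what moves in that mode, of the stretching of the four forming and breaking bonds in the imaginary mode, C3-H3 makes up 54%, and of the stretching of the four forming and breaking bonds in the imaginary mode, C6-H3 makes up 45%.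

How far has each bond come? One convention is needed here: by bond order is meant the Wiberg bond order in the IAO basis, by charge the IAO charge, at B3LYP-D3(BJ)/def2-SVP. Among the bonds being given up, C3-H3 stands at 71% of its change in bond order at the transition state, and C6-C5 stands at 63% of its change in bond order. Among the bonds being made, C3-C5 stands at 39% of its change in bond order, and C6-H3 stands at 21% of its change in bond order. Across the set, on average the four forming and breaking bonds stand at 48% of their change in bond order. The same analysis yields a synchronicity of 0.74 at the transition state, and the path has a single stage. Where the saddle point lies along the path is then settled: the blind forecast that the transition state would be central holds: this is a central transition state.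

What does the step return? For the energies, the level is ωB97M-V/def2-TZVP//B3LYP-D3(BJ)/def2-SVP in the gas phase and the energies are given in electronic energy, unless something else is named; a barrier is counted from the complex of the two partners. The ring opening ends with a reaction energy in electronic energy between the minima at the two ends of the path at ωB97M-V/def2-TZVP//B3LYP-D3(BJ)/def2-SVP in the gas phase that comes to -17.8 kcal/mol.

That leaves the height of the climb. Two other functionals were applied to the same geometries, giving a 74.4 kcal/mol barrier in electronic energy above the complex of the two partners at B3LYP-D3(BJ)/def2-SVP in the gas phase and a 76.7 kcal/mol barrier in electronic energy above the complex of the two partners at M06-2X/def2-TZVP//B3LYP-D3(BJ)/def2-SVP in the gas phase. The reference functional gives a 78.5 kcal/mol barrier in electronic energy above the complex of the two partners at ωB97M-V/def2-TZVP//B3LYP-D3(BJ)/def2-SVP in the gas phase. The blind forecast of 92.0 kcal/mol for the barrier in electronic energy above the complex of the two partners at ωB97M-V/def2-TZVP//B3LYP-D3(BJ)/def2-SVP in the gas phase lies 13.5 kcal/mol over the calculated value.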